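The diene `C[C:7]1=[CH:5][CH:3]=[CH:1]C1` is a five-membered carbocycle whose conjugated carbons run C7, C5, C3, C1. A methyl group sits on C7, the other terminus C1 bears only hydrogen, and a ring methylene joins the two termini. The partner `C[N:6]=[O:4]` is a nitroso compound whose nitrogen N6 carries a methyl group and whose oxygen O4 carries nothing.

Two bonds form in every case, and the reacting atoms make a ring of six atoms at the transition state. In the meta pairing the new bonds are C1-N6 and C7-O4, as in `C[C:7]1=[CH:5][CH:3]=[CH:1]C1.C[N:6]=[O:4]>>C[C@@:7]12C[C@@H:1]([CH:3]=[CH:5]1)[N:6](C)[O:4]2`. In the ortho pairing the new bonds are C7-N6 and C1-O4, giving `CN1O[C@H]2C=C[C@]1(C)C2`. Each pairing has an endo and an exo transition state, which gives four paths.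

From the structures alone, the forecaster reasoned that the methyl group on C7 should make the remote terminus C1 the more nucleophilic carbon. It reasoned that the acceptor orbital of the nitroso partner would be concentrated on nitrogen, so that the meta pairing should be the better orbital match. The forecaster argued that joining C7 to oxygen would also keep the two methyl groups apart, so that both meta paths should lie below both ortho paths. Within each pairing the forecaster expected that exo would come slightly below endo, since it thought that the endo arrangement would bring repulsion with no overlap in return.

Before any value is quoted, a convention: energies are given in electronic energy at ωB97M-V/def2-TZVP//B3LYP-D3(BJ)/def2-SVP in the gas phase, unless something else is named, and a barrier is counted from the separated molecules. On the sequence of the four barriers, the blind forecast that the barriers would rise in the order the exo meta path, the endo meta path, the exo ortho path and the endo ortho path does not hold: in rising order of the barrier in electronic energy above the separated molecules at ωB97M-V/def2-TZVP//B3LYP-D3(BJ)/def2-SVP in the gas phase: the endo meta path, 10.8 kcal/mol, and the endo ortho path, 11.3 kcal/mol, about the same; the exo meta path, 19.4 kcal/mol; the exo ortho path, 21.6 kcal/mol.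

For the two endo paths, the barrier in electronic energy above the separated molecules at ωB97M-V/def2-TZVP//B3LYP-D3(BJ)/def2-SVP in the gas phase of the endo ortho path and that of the endo meta path lie 0.5 kcal/mol apart, which counts as about the same. In the calculation, the endo meta path and the endo ortho path lie too close to name a winner. Against the exo partner of the same pairing, the barrier in electronic energy above the separated molecules at ωB97M-V/def2-TZVP//B3LYP-D3(BJ)/def2-SVP in the gas phase of the exo meta path lies 8.6 kcal/mol above that of the endo meta path. The series spans a range of 10.8 kcal/mol between the lowest and the highest value of the barrier in electronic energy above the separated molecules at ωB97M-V/def2-TZVP//B3LYP-D3(BJ)/def2-SVP in the gas phase in the series.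

The product side comes next: in rising order of the reaction energy in electronic energy between the separate, relaxed molecules of the two sides at ωB97M-V/def2-TZVP//B3LYP-D3(BJ)/def2-SVP in the gas phase: the endo meta path, -20.9 kcal/mol; the endo ortho path, -19.8 kcal/mol, and the exo ortho path, -19.8 kcal/mol, and the exo meta path, -19.3 kcal/mol, about the same.

What sets the transition states apart is read from the forming bonds, and the bond orders are of Wiberg's kind, in the IAO basis, at B3LYP-D3(BJ)/def2-SVP. On the meta side, C1-N6 stands at 52% of its change in bond order at the transition state of the endo meta path, while C7-O4 stands at 17% of its change in bond order. The optimised saddle point of its exo counterpart differs: C1-N6 stands at 56% of its change in bond order at the transition state of the exo meta path, and C7-O4 stands at 31% of its change in bond order. On the ortho side, C7-N6 stands at 53% of its change in bond order at the transition state of the endo ortho path and C1-O4 stands at 17% of its change in bond order. For the remaining path, C7-N6 stands at 59% of its change in bond order at the transition state of the exo ortho path, and C1-O4 stands at 33% of its change in bond order. As to position along the path, the transition state of the endo meta path is early and the transition state of the endo ortho path is early. Likewise, the transition state of the exo meta path is central and the transition state of the exo ortho path is central. The evenness of the two new bonds is given as in rising order of the synchronicity at the transition state: the endo meta path, 0.49, and the endo ortho path, 0.49, about the same; the exo meta path, 0.71, and the exo ortho path, 0.71, about the same.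

How does the mean share of the two forming bonds go with the barrier?

Among the four paths, in every pair that differs in both, the lower barrier in electronic energy above the separated molecules at ωB97M-V/def2-TZVP//B3LYP-D3(BJ)/def2-SVP in the gas phase goes with the smaller mean share of their change in bond order that the two forming bonds have made at the transition state; in one further pair the barrier differs though that share does not.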